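Student: What would somebody guess for this hydrogen shift from the drawn structures alone, and how far off would each guess be?

Tutor: Let me start where the forecaster started. The forecaster saw a hydrogen moving from a ring carbon to the ring nitrogen next to it. The reactant is `Cc1c[cH:5][n:6](C)n1`, a five-membered ring in which C5 carries H5 and its neighbour N6 carries a methyl group. The product is `CC1=N[NH+:6](C)[C-:5]=C1`, where N6 is drawn with a positive formal charge and C5 with a negative one. C5-H5 breaks and N6-H5 forms. The reacting atoms H5, C5 and N6 make a ring of three atoms at the transition state.

From there the forecaster reasoned about the cost. It thought that the ring of the reactant would be turned into a much less stabilised, charge-separated species. The forecaster pictured the hydrogen crossing one single ring bond, and it expected a tight three-membered arrangement with poor overlap. The forecaster concluded that the barrier should be very high for a step inside one molecule. On the position of the saddle point, the forecaster argued that a costly product should pull the transition state toward the product side. It therefore expected the bond from carbon to hydrogen to be clearly stretched, and it expected the new bond from nitrogen to hydrogen to be fairly short already.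

Now to what the calculation gives, geometry ahead of energy. It starts with C5-H5 at 1.09 Å at the reactant end of the path and finishes with N6-H5 at 1.03 Å at the product end of the path. Between these two, the saddle point has lengths of 1.20 Å for N6-H5 and 1.39 Å for C5-H5 at the transition state. The motion across it belongs to a single imaginary frequency of 1432i cm-1. Within that mode, C5-H5 makes up 52% of the stretching of the two forming and breaking bonds in the imaginary mode, and N6-H5 makes up 48% of the stretching of the two forming and breaking bonds in the imaginary mode.

Lengths alone do not say how much of a bond is left, and for that we need bond orders. A word on terms: by bond order is meant the Wiberg bond order in the IAO basis, by charge the IAO charge, at B3LYP-D3(BJ)/def2-SVP. The calculation gives C5-H5 with a bond order of 0.37 at the transition state and N6-H5 with a bond order of 0.49. Expressed as progress, C5-H5 has covered 62% of the way to its product bond order, while N6-H5 has covered 57% of the way to its product bond order. On the sequence, C5-H5 and N6-H5 are about equally far along at the transition state, and along the path the bonds change in one stage. The ring bond between the two atoms takes part too: the calculation gives N6-C5 with a bond order of 0.98 at the transition state.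

The charges tell where the electrons sit while the hydrogen is in transit. For the carbon the calculation gives a charge of -0.10 e on C5 at the reactant end of the path and a charge of -0.30 e on C5 at the transition state. For the hydrogen it gives a charge of 0.15 e on H5 at the reactant end of the path and a charge of 0.28 e on H5 at the transition state.

Then the energies, and before them the convention: barriers are counted from the minimum at the reactant end of the path; unless something else is named they are given in electronic energy, in the gas phase, at ωB97M-V/def2-TZVP//B3LYP-D3(BJ)/def2-SVP. The calculation gives an 85.1 kcal/mol barrier in electronic energy above the minimum at the reactant end of the path at ωB97M-V/def2-TZVP//B3LYP-D3(BJ)/def2-SVP in the gas phase. For the whole step it gives a reaction energy of 67.4 kcal/mol in electronic energy between the minima at the two ends of the path at ωB97M-V/def2-TZVP//B3LYP-D3(BJ)/def2-SVP in the gas phase.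

You asked how each guess came out, so let us take them one at a time. On the breaking bond, the blind forecast of 1.40 Å for C5-H5 at the transition state came out 0.01 Å too long, which counts as a hit. On the forming bond, the forecast of 1.28 Å for N6-H5 came out 0.08 Å too long, which counts as a hit. On where the saddle point lies along the path, the blind forecast that the transition state would be late does not hold: the saddle point is central. On the height of the climb, the blind forecast of 72.0 kcal/mol for the barrier in electronic energy above the minimum at the reactant end of the path at ωB97M-V/def2-TZVP//B3LYP-D3(BJ)/def2-SVP in the gas phase came out 13.1 kcal/mol too low.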